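The question is how high the barrier of `Fc1ccc([C:8]2=[C:4](C(F)(F)F)[C@H:6]3CC[C@@H:2]2[C:9]3=[O:7])cc1>>[O+:7]#[C-:9].Fc1ccc([C:8]2=[CH:2]CC[CH:6]=[C:4]2C(F)(F)F)cc1` stands and what its transition state looks like.

At first sight the forecaster judged the driving force to be large. It reasoned that the bridged skeleton would be given up and that a very stable small molecule would leave. It also expected the new diene to be conjugated with the aryl group on C8.

As drawn, from left to right, this step is a cheletropic loss of carbon monoxide from a cyclic ketone to a diene.

The drawn structures show what has to change. In the ketone, C9 carries O7 and bridges C2 and C6. Apart from the bridge, the main ring of the ketone has six carbons, two of them methylene carbons. C8 bears the aryl group and C4 bears the trifluoromethyl group, with a double bond between these two atoms. C2-C9 and C6-C9 break, and C9 leaves with O7 as carbon monoxide. C2-C8 and C4-C6 rise to double bonds, C9-O7 rises to a triple bond, and C8-C4 drops to a single bond.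

The forecaster argued that the pi orbital of this alkene could accept the electron density left behind at the bridgeheads as the two sigma bonds stretched. That help should keep the barrier below that of a simple bond homolysis. The two bonds should be slightly unequal. The forecaster mistakenly thought that the aryl group on C8 should delocalize developing radical or allylic character at C2, which it cannot do from the middle carbon of that allyl unit, and on that premise the forecaster expected C2-C9 to be the more advanced bond. The trifluoromethyl group on C4 was thought to offer no comparable help at C6, so C6-C9 should trail. The forecaster expected substantial lengthening of both bridgehead bonds, with the aryl-side bond a little longer. The forecaster concluded that the transition state would be central along the path.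

The energies come next. Energies are given in free energy (harmonic, 1 atm) at M06-2X/def2-TZVP//B3LYP-D3(BJ)/def2-SVP in the gas phase, unless something else is named, and a barrier is counted from the reactant at its lowest located minimum. The overall step has a reaction energy in free energy (harmonic, 1 atm) between the separate, relaxed molecules of the two sides at M06-2X/def2-TZVP//B3LYP-D3(BJ)/def2-SVP in the gas phase that comes to -8.9 kcal/mol. For the climb to the saddle point the calculation gives a barrier in free energy (harmonic, 1 atm) above the reactant at its lowest located minimum at M06-2X/def2-TZVP//B3LYP-D3(BJ)/def2-SVP in the gas phase that comes to 32.3 kcal/mol. The blind forecast of 27.0 kcal/mol for the barrier in free energy (harmonic, 1 atm) above the reactant at its lowest located minimum at M06-2X/def2-TZVP//B3LYP-D3(BJ)/def2-SVP in the gas phase was 5.3 kcal/mol too low.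

The saddle point itself has a single imaginary frequency of 479i cm-1. On the bridge to C2 the path begins with a C2-C9 distance of 1.54 Å at the reactant end of the path, and the optimised structure then has a C2-C9 distance of 2.08 Å at the transition state. The forecast of 2.18 Å for C2-C9 was 0.10 Å too long, which counts as a hit. On the other bridge the path begins with a C6-C9 distance of 1.55 Å at the reactant end of the path, and the same structure then has a C6-C9 distance of 2.12 Å at the transition state. The forecast of 2.06 Å for C6-C9 was 0.06 Å too short, which counts as a hit. C2-C9 at the transition state, 2.08 Å, is shorter than C6-C9, 2.12 Å.

The electrons tell the same step in another measure. Charges are IAO charges and bond orders are Wiberg bond orders in the IAO basis, at B3LYP-D3(BJ)/def2-SVP. The bond order of C2-C9 at the transition state, 0.40, and that of C6-C9, 0.39, are about the same. Within the ring the saddle point has a C2-C8 bond order of 1.35 at the transition state, a C4-C6 bond order of 1.37 and a C8-C4 bond order of 1.33. The departing carbonyl unit has a C9-O7 bond order of 2.24. The bridge carbon starts with a charge of 0.40 e on C9 at the reactant end of the path and then carries a charge of 0.20 e on C9 at the transition state.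

What remains is how far the two breaking bonds have come. C2-C9 stands at 56% of its change in bond order, and C6-C9 stands at 58% of its change in bond order. Along the path the bonds change in one stage, and along the path C6-C9 and C2-C9 change together. For the place of the saddle point on the path, the blind forecast that the transition state would be central holds: the transition state is central.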